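`C[C@@H:4]1[CH:8]=[C:6](Oc2ccccc2)[CH2:7][S:3]1(=O)=O`

A: On the ring, a methyl group sits on C4, which is bonded to S3, and a phenoxy group sits on C6, which carries the double bond to C8. C7 is a plain methylene between C6 and S3. The reaction as drawn is `C[C@@H:4]1[CH:8]=[C:6](Oc2ccccc2)[CH2:7][S:3]1(=O)=O>>C/[CH:4]=[CH:8]/[C:6](Oc1ccccc1)=[CH2:7].O=[S:3]=O`.

B: Which bonds change?

A: C4-S3 and C7-S3 break, and the sulfur leaves with its two oxygens. C4-C8 rises to a double bond, C6-C7 rises to a double bond, and C8-C6 drops to a single bond. The step drawn here, read from left to right, is a cheletropic loss of sulfur dioxide from a 3-sulfolene to a diene.

B: What would one expect from the structures alone?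

A: The forecaster reasoned that the methyl group should stabilize the partial radical or allylic character developing at C4. It thought that the phenoxy group should slightly stabilize the reorganizing array. The forecaster judged that neither group would activate strongly, and it expected a barrier somewhat below that of the bare ring. The forecaster argued that the two lost carbon-sulfur bonds would be offset by the conjugated diene and the very stable sulfur dioxide. It expected the electronic reaction energy to be slightly uphill.

B: How high is the barrier, then?

A: Unless something else is named, an energy here is an electronic energy at ωB97M-V/def2-TZVP on geometries from B3LYP-D3(BJ)/def2-SVP in the gas phase, and a barrier is counted from the reactant at its lowest located minimum. For this step the calculation arrives at a barrier in electronic energy above the reactant at its lowest located minimum at ωB97M-V/def2-TZVP//B3LYP-D3(BJ)/def2-SVP in the gas phase that comes to 30.5 kcal/mol. The blind forecast of 32.0 kcal/mol for the barrier in electronic energy above the reactant at its lowest located minimum at ωB97M-V/def2-TZVP//B3LYP-D3(BJ)/def2-SVP in the gas phase lies 1.5 kcal/mol over the calculated value and counts as a hit.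

B: Add the zero-point energy.

A: That brings a barrier in electronic energy with zero-point energy above the reactant at its lowest located minimum at ωB97M-V/def2-TZVP//B3LYP-D3(BJ)/def2-SVP in the gas phase that comes to 28.6 kcal/mol.

B: What is the enthalpy of activation?

A: It is the heat taken up at constant pressure in going from the reactant to the saddle point. Here we have a barrier in enthalpy above the reactant at its lowest located minimum at ωB97M-V/def2-TZVP//B3LYP-D3(BJ)/def2-SVP in the gas phase that comes to 28.9 kcal/mol.

B: And free energy?

A: The harmonic treatment yields a barrier in free energy (harmonic, 1 atm) above the reactant at its lowest located minimum at ωB97M-V/def2-TZVP//B3LYP-D3(BJ)/def2-SVP in the gas phase that comes to 28.1 kcal/mol. With the low modes after Grimme there is a barrier in free energy (low modes after Grimme, 1 atm) above the reactant at its lowest located minimum at ωB97M-V/def2-TZVP//B3LYP-D3(BJ)/def2-SVP in the gas phase that comes to 28.1 kcal/mol. Changing the standard state, the harmonic treatment yields a barrier in free energy (harmonic, 1 M) above the reactant at its lowest located minimum at ωB97M-V/def2-TZVP//B3LYP-D3(BJ)/def2-SVP in the gas phase that comes to 28.1 kcal/mol, and the Grimme treatment yields a barrier in free energy (low modes after Grimme, 1 M) above the reactant at its lowest located minimum at ωB97M-V/def2-TZVP//B3LYP-D3(BJ)/def2-SVP in the gas phase that comes to 28.1 kcal/mol.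

B: Where does the count start?

A: So far it starts from the reactant at its lowest located minimum. The minimum at the reactant end of the path is a starting point of its own, with a barrier in electronic energy above the minimum at the reactant end of the path at ωB97M-V/def2-TZVP//B3LYP-D3(BJ)/def2-SVP in the gas phase that comes to 30.5 kcal/mol.

B: Where does the step lead?

A: The path closes with a reaction energy of -1.3 kcal/mol in electronic energy between the minima at the two ends of the path at B3LYP-D3(BJ)/def2-SVP in the gas phase. It also carries a reaction energy of 11.6 kcal/mol in electronic energy between the minima at the two ends of the path at ωB97M-V/def2-TZVP//B3LYP-D3(BJ)/def2-SVP in the gas phase. The two sides show a reaction energy of 15.6 kcal/mol in electronic energy between the separate, relaxed molecules of the two sides at ωB97M-V/def2-TZVP//B3LYP-D3(BJ)/def2-SVP in the gas phase. The blind forecast of 4.0 kcal/mol for the reaction energy in electronic energy between the separate, relaxed molecules of the two sides at ωB97M-V/def2-TZVP//B3LYP-D3(BJ)/def2-SVP in the gas phase lies 11.6 kcal/mol under the calculated value.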